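`Clc1ccc(/[CH:1]=[S+:2]/[O-:8])cc1.c1csc([C:6]#[CH:7])c1>>Clc1ccc([C@@H:1]2[S:2][O:8][CH:7]=[C:6]2c2cccs2)cc1`

`CC(C)/[CH:1]=[S+:2]/[O-:8].c1csc([C:6]#[CH:7])c1>>CC(C)[C@@H:1]1[S:2][O:8][CH:7]=[C:6]1c1cccs1`

The pair shown is made of two reactions of a single class: from left to right as drawn, a 1,3-dipolar cycloaddition of a sulfine (a thiocarbonyl oxide) to an alkyne each time.

The 4-chlorophenyl member and the isopropyl member share one alkyne and one reacting core. On the left-hand side of each stand two separate molecules. One is a sulfine, in which C1 is doubly bonded to S2 and S2 carries O8, with a formal positive charge on S2 and a formal negative charge on O8. The other is the alkyne, whose terminal carbon C7 bears a hydrogen and whose inner carbon C6 bears a thiophene ring. On the right-hand side of each stands one molecule, with a ring of five atoms running C1, S2, O8, C7, C6 and back to C1. The bonds that the right-hand side has and the left-hand side has not are C1-C6 and O8-C7. No connection between two atoms is gone. C1-S2 drops to a single bond, C6-C7 drops to a double bond, and the formal charges on S2 and O8 are absent from the right-hand side.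

The one group changed is the substituent on C1: a 4-chlorophenyl group in the 4-chlorophenyl member, an isopropyl group in the isopropyl member. On both sides of each reaction that group sits directly on C1, an atom whose bonds change. Its neighbour there is S2 on the left-hand side, and S2 and C6 on the right-hand side.

What is compared throughout is the reaction energy at B3LYP-D3(BJ)/def2-SVP in the gas phase; a difference of 1.0 kcal/mol or less is too close to call; above that, the lower reaction energy is the more negative or less positive one; a reaction energy is, for both members, the difference between the separate, relaxed molecules of the two sides, left-hand side subtracted from right-hand side; the same structures, optimised at B3LYP-D3(BJ)/def2-SVP, are used for both kinds of energy, and the harmonic frequencies come from that level; free energy is meant at 298.15 K, with each molecule as an ideal gas at 1 atm; a product that is one molecule has less free motion than the two reactants had, and only the free energy counts that loss of entropy.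

Taken in electronic energy, the reaction energy is -62.5 kcal/mol in the 4-chlorophenyl member's case and -66.5 kcal/mol in the isopropyl member's; the difference comes to 4.0 kcal/mol, and the lower value belongs to the isopropyl member.

The 4-chlorophenyl member has a reaction energy of -45.0 kcal/mol in free energy, the isopropyl member one of -48.4 kcal/mol; the two differ by 3.4 kcal/mol, with the isopropyl member the lower.

On paper, the isopropyl member's reaction forwards and the 4-chlorophenyl member's backwards add up to an exchange, whose energy is the isopropyl member's reaction energy less the 4-chlorophenyl member's.

Between electronic energy and free energy the shifts in reaction energy are +17.5 kcal/mol for the 4-chlorophenyl member, +18.1 kcal/mol for the isopropyl member; the difference between the two changes by 0.6 kcal/mol, from -4.0 kcal/mol to -3.4 kcal/mol.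

From 461 reactions of this class 566 pairs were formed and counted: 0.6 kcal/mol is the median size of a difference's change, 17.2 kcal/mol that of a reaction energy's shift; in eight pairs out of ten the change is 1.0 kcal/mol or less; 435 pairs can be ranked in electronic energy, and in free energy the ranking is unchanged in 403, reversed in none and lost, as too close, in 32; this pair was itself counted.

Looking ahead to the next pair of this class, the difference in free energy can be put equal to the one in electronic energy, a rule that is off by 1.0 kcal/mol or less eight times out of ten; the ranking is kept in 403 of 435 ranked pairs; for a single reaction energy the median shift is 17.2 kcal/mol, two times the difference's 0.6 kcal/mol or more; whether the harmonic treatment is right in itself, these counts do not say.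

The rule, applied to this pair, misses by 0.6 kcal/mol, within the 1.0 kcal/mol allowed; and the isopropyl member keeps the lower reaction energy from electronic energy to free energy.

How often such an estimate holds was counted on some computed cases of the class; for further cases it may hold less often.

A basis as small as def2-SVP describes oxidised sulfur poorly. B3LYP-D3(BJ)/def2-SVP puts the electronic reaction energies too low: on the same geometries ωB97M-V/def2-TZVP gives -52.5 kcal/mol for the 4-chlorophenyl member and -53.2 kcal/mol for the isopropyl member. By those values the two reaction energies are too close to rank. In free energy, by the same corrections as above, they become -35.0 kcal/mol for the 4-chlorophenyl member and -35.1 kcal/mol for the isopropyl member, so there the two reaction energies are too close to rank.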